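`C/[C:9]([C:8](=O)[C:4](N)=O)=[CH:1]/[CH3:2]`

The ring in which the bonds change at the saddle point of this step has six reacting atoms, H2, C2, C1, C9, C8 and C4, and it belongs to the reaction `C/[C:9]([C:8](=O)[C:4](N)=O)=[CH:1]/[CH3:2]>>C[C:9](=[C:8]=O)[CH:1]=[CH2:2].N[CH:4]=O`. In this step a carbon-hydrogen bond forms, a carbon-carbon bond breaks, a carbon-hydrogen bond breaks, two carbon-carbon single bonds become double bonds and a carbon-carbon double bond becomes a single bond; the steps of its class, steps that start from one molecule, taken from two public data sets and computed anew, all share this pattern of bonds between the same elements. In the steps of one class the same bonds change and the same ones share an atom; the members have at most 9 non-hydrogen atoms. The reactant is an open-chain molecule with two adjacent carbonyl groups, and no atom in it carries a formal charge as drawn. C4 is the amide carbon, bearing its oxygen and an amino group. It is bonded to C8, the ketone carbon, which bears an oxygen of its own. C8 is bonded to C9, which carries a methyl group and is doubly bonded to C1. C1 bears one hydrogen and is bonded to C2, the carbon of another methyl group, and H2 is one of the three hydrogens on C2. In the step, C8-C4 breaks, and the chain between the two carbonyl carbons is cut. C2-H2 breaks and C4-H2 forms. C2-C1 rises to a double bond, C9-C1 drops to a single bond and C8-C9 rises to a double bond. Two molecules result. One is a ketene, with C8 doubly bonded to both its oxygen and C9, and with a new methylene end at C2. The other is formamide, in which C4 now bears the former H2. B3LYP-D3(BJ)/def2-SVP for energies, geometries and harmonic frequencies alike, an ideal gas at 298.15 K and 1 atm; in this class one molecule passes through the saddle point, and barriers count from the minimum at the reactant end of the path. A Gibbs free energy of activation adds to the electronic barrier the changes in zero-point energy, thermal enthalpy and, times minus the temperature, entropy. For this step the calculation gives 64.8 kcal/mol in electronic energy and 60.7 kcal/mol in free energy: its correction is -4.1 kcal/mol. -4.2 kcal/mol is the median correction over 30 of the class's steps, and -5.5 kcal/mol to -2.7 kcal/mol holds four in five of them; the step told here lies inside that range. The rule to carry over: electronic barrier less 4.2 kcal/mol gives the barrier in free energy, within 1.5 kcal/mol for at least four in five counted steps. Checked on this step itself: 60.6 kcal/mol from the rule, 60.7 kcal/mol from the calculation, a distance of 0.1 kcal/mol, inside the margin.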